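In `O=c1o[cH:3][cH:1][cH:4][cH:8]1.CN(C)C(=O)[CH:5]=[CH2:2]>>CN(C)C(=O)[C@H:5]1[C@@H:8]2C(=O)O[C@@H:3]([CH:1]=[CH:4]2)[CH2:2]1`, the ring oxygen of the left-hand molecule stands on C3, the ring carbonyl carbon stands on C8, and a dimethylamide group stands on C5 of the alkene, whose other alkene carbon, C2, is a methylene end. As drawn, from left to right, this step is a Diels-Alder reaction of a 2-pyrone with an alkene. The left-hand molecule is a single ring that holds the ring oxygen and the carbonyl carbon side by side. Its drawn double bonds are C1-C3 and C8-C4, joined through the single bond C4-C1. The carbon-carbon double bond of the alkene is C5-C2. On the product side one molecule stands in place of two: a bridged bicycle with C8 and C3 as its bridgeheads. Two bonds are new: C8-C5 forms, and C3-C2 forms. C1-C3 drops to a single bond, C8-C4 drops to a single bond, C5-C2 drops to a single bond, and C4-C1 rises to a double bond. No pair of atoms bonded on the left is unbonded on the right. Three bridges span C8 and C3: the carbonyl carbon with the ring oxygen, C4 with C1, and C5 with C2. C2 carries two hydrogens, and C5, C8 and C3 are drawn with defined configuration. The energies are electronic, in the gas phase; the geometries come from B3LYP-D3(BJ)/def2-SVP and stay the same at both levels; by reaction energy is meant the difference between the separate, relaxed molecules of the two sides. This step's reaction energy reads -27.5 kcal/mol at B3LYP-D3(BJ)/def2-SVP and -32.0 kcal/mol at ωB97M-V/def2-TZVP: a shift of -4.5 kcal/mol. In this class, with 317 steps counted, the median shift is -5.2 kcal/mol, with eight of ten between -6.4 kcal/mol and -4.2 kcal/mol; this step is among those counted and lies inside that span. With a further step of this class in hand, the class's rule gives that step's reaction energy at ωB97M-V/def2-TZVP as the one at B3LYP-D3(BJ)/def2-SVP less 5.2 kcal/mol, allowing 1.2 kcal/mol (how far that span reaches from its median); what the margin covers is the shift's spread among the counted steps, not the error of either level. On this step: -27.5 kcal/mol less 5.2 kcal/mol gives -32.7 kcal/mol; the value computed at ωB97M-V/def2-TZVP is -32.0 kcal/mol, a gap of 0.7 kcal/mol, inside the margin.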